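`c1csc(/[CH:9]=[CH:8]/[CH:7]=[CH2:3])c1.COC(=O)[CH:1]=[CH2:5]`

What exactly is "the barrier" of this step, when one saddle point can be quoted with so many numbers?

Begin with the ring of six reacting atoms, C9, C8, C7, C3, C5 and C1, in `c1csc(/[CH:9]=[CH:8]/[CH:7]=[CH2:3])c1.COC(=O)[CH:1]=[CH2:5]>>COC(=O)[C@H:1]1[C@@H:9](c2cccs2)[CH:8]=[CH:7][CH2:3][CH2:5]1`. As drawn, from left to right, this step is a Diels-Alder reaction. On the left stand a chain with a thiophene ring on C9, holding the double bonds C8-C9 and C3-C7, and an ester holding the double bond C5-C1. C3-C5 forms and C9-C1 forms, and these two new bonds close the ring. C3-C7, C8-C9 and C5-C1 each drop to a single bond, and C7-C8 rises to a double bond. This saddle point is endo, with the ester carbonyl group s-cis to the reacting double bond C5-C1.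

So two questions are open. How high does the saddle point stand above the two starting molecules? And how far does that number move when the kind of energy, the method or the medium is changed?

Throughout this answer, energies are given in electronic energy at ωB97M-V/def2-TZVP//B3LYP-D3(BJ)/def2-SVP in the gas phase and a barrier is counted from the separated molecules, unless something else is named. Start from the bare electronic energy, where the step has a barrier that comes to 15.1 kcal/mol in electronic energy above the separated molecules at ωB97M-V/def2-TZVP//B3LYP-D3(BJ)/def2-SVP in the gas phase.

Now go through the kinds of energy one at a time. Zero-point energy is the vibrational energy that a molecule keeps even in its lowest vibrational state. With that term included, the step has a barrier that comes to 16.9 kcal/mol in electronic energy with zero-point energy above the separated molecules at ωB97M-V/def2-TZVP//B3LYP-D3(BJ)/def2-SVP in the gas phase. Enthalpy is the next kind, and there the calculation places a barrier that comes to 16.1 kcal/mol in enthalpy above the separated molecules at ωB97M-V/def2-TZVP//B3LYP-D3(BJ)/def2-SVP in the gas phase. Free energy comes after it, with a barrier that comes to 30.6 kcal/mol in free energy (harmonic, 1 atm) above the separated molecules at ωB97M-V/def2-TZVP//B3LYP-D3(BJ)/def2-SVP in the gas phase. The treatment of the low modes is the next choice, and it brings a barrier that comes to 31.4 kcal/mol in free energy (low modes after Grimme, 1 atm) above the separated molecules at ωB97M-V/def2-TZVP//B3LYP-D3(BJ)/def2-SVP in the gas phase. The standard state remains. Changing it on the harmonic treatment leaves a barrier that comes to 28.7 kcal/mol in free energy (harmonic, 1 M) above the separated molecules at ωB97M-V/def2-TZVP//B3LYP-D3(BJ)/def2-SVP in the gas phase. With the low modes treated as before, the step shows a barrier that comes to 29.5 kcal/mol in free energy (low modes after Grimme, 1 M) above the separated molecules at ωB97M-V/def2-TZVP//B3LYP-D3(BJ)/def2-SVP in the gas phase.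

Next, hold the structures still and change the method. Keeping the structures of the saddle point and of the minima on both sides as B3LYP-D3(BJ)/def2-SVP gave them, the barrier in electronic energy above the separated molecules in the gas phase is 6.9 kcal/mol at B3LYP-D3(BJ)/def2-SVP, 7.3 kcal/mol at B3LYP-D3(BJ)/6-31G(d), 5.5 kcal/mol at PBE0-D3(BJ)/def2-SVP and 15.1 kcal/mol at ωB97M-V/def2-TZVP. Two comparisons come next, one at a time. Going from B3LYP-D3(BJ)/def2-SVP to B3LYP-D3(BJ)/6-31G(d)//B3LYP-D3(BJ)/def2-SVP, in electronic energy in the gas phase, moves the barrier, counted from the separated molecules, by 0.4 kcal/mol: the two values count as about the same. The second comparison uses the same structures again. Going from B3LYP-D3(BJ)/def2-SVP to PBE0-D3(BJ)/def2-SVP//B3LYP-D3(BJ)/def2-SVP, in electronic energy in the gas phase, lowers the barrier, counted from the separated molecules, by 1.4 kcal/mol.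

Last comes the surrounding medium, with two solvents, each in two continuum models. At B3LYP-D3(BJ)/def2-SVP, in electronic energy, a conductor-like polarizable continuum model of acetonitrile in place of the gas phase moves the barrier, counted from the separated molecules, by 0.2 kcal/mol: the two values count as about the same. The other model of that solvent is next. At B3LYP-D3(BJ)/def2-SVP, in electronic energy, the SMD (solvation model based on density) continuum model of acetonitrile in place of the gas phase moves the barrier, counted from the separated molecules, by 0.3 kcal/mol: the two values count as about the same. Then the second solvent takes its turn. At B3LYP-D3(BJ)/def2-SVP, in electronic energy, a conductor-like polarizable continuum model of toluene in place of the gas phase moves the barrier, counted from the separated molecules, by 0.1 kcal/mol: the two values count as about the same. Its other model closes the series. At B3LYP-D3(BJ)/def2-SVP, in electronic energy, the SMD (solvation model based on density) continuum model of toluene in place of the gas phase moves the barrier, counted from the separated molecules, by 0.3 kcal/mol: the two values count as about the same.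

Where does the step lead? It ends at `COC(=O)[C@@H]1CCC=C[C@@H]1c1cccs1`, with the new ring closed. The step has a reaction energy of -28.6 kcal/mol in electronic energy between the minima at the two ends of the path at B3LYP-D3(BJ)/def2-SVP in the gas phase. It also has a reaction energy of -34.1 kcal/mol in electronic energy between the minima at the two ends of the path at ωB97M-V/def2-TZVP//B3LYP-D3(BJ)/def2-SVP in the gas phase.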